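The ring in which the bonds change has six atoms in the reaction `Cl[C:2]1=[CH:6][CH:8]=[CH:9]C1.CCC[CH:1]=[O:3]>>CCC[C@@H:1]1[C@:2]2(Cl)C[C@@H:9]([CH:8]=[CH:6]2)[O:3]1`: C2, C6, C8 and C9 come from `Cl[C:2]1=[CH:6][CH:8]=[CH:9]C1`, and C1 and O3 come from `CCC[CH:1]=[O:3]`. As drawn, from left to right, this step is a hetero-Diels-Alder reaction of a diene with a heterodienophile. C1 carries the propyl group and C2 carries the chlorine. C2-C1 and C9-O3 are the two new bonds. C1-O3 drops to a single bond, as do C2-C6 and C8-C9, while C6-C8 rises to a double bond. In the product, C2 and C9 are the bridgeheads, joined by the methylene carbon, by C6 and C8, and by C1 and O3. The transition state is exo, with propyl as the reference group.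

What number is meant when the barrier of this step is quoted? How does it move with the kind of energy, the level of theory and the medium? The level is ωB97M-V/def2-TZVP//B3LYP-D3(BJ)/def2-SVP in the gas phase, the energies are given in electronic energy and a barrier is counted from the separated molecules, unless something else is named. On this convention, the computed saddle point presents a 23.1 kcal/mol barrier at ωB97M-V/def2-TZVP//B3LYP-D3(BJ)/def2-SVP in the gas phase, in electronic energy, above the separated molecules.

The kinds of energy now follow in turn, starting with zero-point energy, which brings a 25.4 kcal/mol barrier at ωB97M-V/def2-TZVP//B3LYP-D3(BJ)/def2-SVP in the gas phase, in electronic energy with zero-point energy, above the separated molecules. Enthalpy is the next kind, and the calculation arrives at a 24.5 kcal/mol barrier at ωB97M-V/def2-TZVP//B3LYP-D3(BJ)/def2-SVP in the gas phase, in enthalpy, above the separated molecules. The kind after it is the quantity that enters the rate constant of transition state theory: the difference between the transition state and the separated reactants at a stated temperature and standard state, with thermal and entropy terms both counted. The harmonic treatment of the vibrations yields a 38.9 kcal/mol barrier at ωB97M-V/def2-TZVP//B3LYP-D3(BJ)/def2-SVP in the gas phase, in free energy (harmonic, 1 atm), above the separated molecules. Treating the low modes separately brings a 39.3 kcal/mol barrier at ωB97M-V/def2-TZVP//B3LYP-D3(BJ)/def2-SVP in the gas phase, in free energy (low modes after Grimme, 1 atm), above the separated molecules. The standard state is the remaining choice, and the harmonic treatment then comes to a 37.0 kcal/mol barrier at ωB97M-V/def2-TZVP//B3LYP-D3(BJ)/def2-SVP in the gas phase, in free energy (harmonic, 1 M), above the separated molecules. With both choices made, the saddle point stands at a 37.4 kcal/mol barrier at ωB97M-V/def2-TZVP//B3LYP-D3(BJ)/def2-SVP in the gas phase, in free energy (low modes after Grimme, 1 M), above the separated molecules.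

What happens when the geometries stay and the level of theory changes? In the calculation, one set of structures, the saddle point and the minima on both sides as optimised at B3LYP-D3(BJ)/def2-SVP, gives a barrier in electronic energy above the separated molecules in the gas phase of 18.9 kcal/mol at B3LYP-D3(BJ)/def2-SVP, 24.1 kcal/mol at M06-2X/def2-TZVP, 16.5 kcal/mol at PBE0-D3(BJ)/def2-SVP and 23.1 kcal/mol at ωB97M-V/def2-TZVP. The level of the geometries then serves as the reference for each comparison. Set against B3LYP-D3(BJ)/def2-SVP, M06-2X/def2-TZVP//B3LYP-D3(BJ)/def2-SVP raises the barrier, counted from the separated molecules, by 5.2 kcal/mol; both barriers are in electronic energy in the gas phase. Set against B3LYP-D3(BJ)/def2-SVP, PBE0-D3(BJ)/def2-SVP//B3LYP-D3(BJ)/def2-SVP lowers the barrier, counted from the separated molecules, by 2.4 kcal/mol; both barriers are in electronic energy in the gas phase.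

Going from the gas phase to a conductor-like polarizable continuum model of acetonitrile at B3LYP-D3(BJ)/def2-SVP, in electronic energy, raises the barrier, counted from the separated molecules, by 1.5 kcal/mol. Going from the gas phase to the SMD (solvation model based on density) continuum model of acetonitrile at B3LYP-D3(BJ)/def2-SVP, in electronic energy, raises the barrier, counted from the separated molecules, by 2.0 kcal/mol. Going from the gas phase to a conductor-like polarizable continuum model of toluene at B3LYP-D3(BJ)/def2-SVP, in electronic energy, moves the barrier, counted from the separated molecules, by 0.8 kcal/mol: the two values count as about the same. Going from the gas phase to the SMD (solvation model based on density) continuum model of toluene at B3LYP-D3(BJ)/def2-SVP, in electronic energy, raises the barrier, counted from the separated molecules, by 1.8 kcal/mol.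

Beyond the saddle point, the path leads to the bicyclic product `CCC[C@H]1O[C@@H]2C=C[C@@]1(Cl)C2`. The step has a -2.4 kcal/mol reaction energy at B3LYP-D3(BJ)/def2-SVP in the gas phase, in electronic energy, between the minima at the two ends of the path. It also has a -6.4 kcal/mol reaction energy at ωB97M-V/def2-TZVP//B3LYP-D3(BJ)/def2-SVP in the gas phase, in electronic energy, between the minima at the two ends of the path.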